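`[O:6]=[CH2:7].N/C=[N:3]\[CH:4]=O`

Student: How far does the barrier of this step depend on the level at which I quote it?

Tutor: Begin with the ring of atoms in which the bonds change. At the saddle point the reacting atoms N3, C4, O6 and C7 form a ring of four. Read the whole step as `[O:6]=[CH2:7].N/C=[N:3]\[CH:4]=O>>N/C=[N:3]/[CH2:7][O:6][CH:4]=O`. Formaldehyde, `[O:6]=[CH2:7]`, meets `N/C=[N:3]\[CH:4]=O`, in which N3 carries the formyl carbon C4. In the drawn structures C7-N3 forms and C4-O6 forms, while C4-N3 breaks. The carbonyl bond C7-O6 drops to a single bond. In effect the aldehyde is inserted between N3 and C4, and the product is `N/C=[N:3]/[CH2:7][O:6][CH:4]=O`, a formate ester whose methylene group C7 sits on N3.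

The saddle point and the minima on both sides were optimised at B3LYP-D3(BJ)/def2-SVP in the gas phase. Each other level is a single point on those geometries. Two things are open. What does leaving the geometry's own level do to the barrier? And how high is the barrier at each level?

Before any energy, the convention: barriers are counted from the separated molecules; unless something else is named they are given in electronic energy, in the gas phase, at B3LYP-D3(BJ)/def2-SVP.

Take the shifts in turn, starting with the level that keeps the basis set of the geometries. According to the calculation, going from B3LYP-D3(BJ)/def2-SVP to B3LYP/def2-SVP//B3LYP-D3(BJ)/def2-SVP, in electronic energy in the gas phase, raises the barrier, counted from the separated molecules, by 3.6 kcal/mol. For the remaining level, going from B3LYP-D3(BJ)/def2-SVP to ωB97M-V/def2-TZVP//B3LYP-D3(BJ)/def2-SVP, in electronic energy in the gas phase, raises the barrier, counted from the separated molecules, by 1.6 kcal/mol.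

Now the barriers themselves, in the same order of levels. At the geometry's own level the step has a barrier of 21.0 kcal/mol in electronic energy above the separated molecules at B3LYP-D3(BJ)/def2-SVP in the gas phase. Next comes a barrier of 24.6 kcal/mol in electronic energy above the separated molecules at B3LYP/def2-SVP//B3LYP-D3(BJ)/def2-SVP in the gas phase. The third single point yields a barrier of 22.6 kcal/mol in electronic energy above the separated molecules at ωB97M-V/def2-TZVP//B3LYP-D3(BJ)/def2-SVP in the gas phase.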